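On the board we have `C([C@H]1CNC2(CCN(CC2)c2c3nc[nH]c3[n:1]cn2)CC1)(=O)N(C)C.[CH3:4][Cl:7]>>n1c[n+:1]([CH3:4])c2c(c1N1CCC3(CC1)CC[C@H](CN3)C(N(C)C)=O)nc[nH]2.[Cl-:7]`. Look at N1: its two neighbours are ring carbons, one bearing a hydrogen, the other shared by the two fused rings. That shared carbon is also bonded to the ring nitrogen that carries a hydrogen. C4 carries three hydrogens and Cl7. The dimethylamide group lies several bonds from N1. In the product N1 bears C4 and a formal positive charge, and Cl7 stands alone as chloride. In the same step, N1-C4 forms and C4-Cl7 breaks. As drawn, the step is a substitution of halide by the ring nitrogen of a pyridine-type heteroarene.

How high is the barrier of this step? And when we quote a number for it, what kind of energy is that number, and from which zero do we count it?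

Let us fix our conventions: counting starts at the separate molecules, with gas-phase electronic energy, unless noted. Both geometries and energies are those of a neural network potential, OrbMol v2. With that in place, the saddle point has a barrier of 31.6 kcal/mol above the separate molecules, in electronic energy. The path was followed from a single starting conformer.

Now we change the kind of energy, from the bare electronic energy to free energy. The treatment of low modes after Grimme gives each vibration an entropy between that of a harmonic oscillator and that of a free rotor, closer to the rotor the softer the vibration, while zero-point energy and enthalpy stay harmonic. Free energy (Grimme's treatment of low modes, 1 atm and 298 K) in place of electronic energy raises the barrier counted from the isolated molecules by 11.9 kcal/mol. For the same saddle point we now write a barrier of 43.5 kcal/mol above the separate molecules, in free energy.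

From where is the barrier counted? With two partners we have two candidates for the zero, and both belong to one and the same saddle point. Returning to electronic energy, the second zero gives a barrier of 34.0 kcal/mol above the complex of the two partners, in electronic energy. From the partners' complex the electronic barrier is 2.4 kcal/mol higher than from the separate molecules. The free-energy counterpart is a barrier of 36.5 kcal/mol above the partners' complex, in free energy. The potential stands in for ωB97M-V in def2-TZVPD.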